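`C[CH2:3][O:7][NH:6]C(N)N`

What can you read off the drawing at the reacting atoms? C3 is the methylene carbon of an ethyl group and is bonded to O7; O7 is bonded in turn to N6, and N6 carries one hydrogen and a carbon that bears two amino groups. Here is the step as drawn: `C[CH2:3][O:7][NH:6]C(N)N>>C[CH2:3][N@H+:6](C(N)N)[O-:7]`. The steps of one class all share one pattern of changing bonds between the same elements; in this step a carbon-nitrogen bond forms and a carbon-oxygen bond breaks; the members are steps that start from one molecule, taken from two public data sets and computed anew. The class takes in which changing bonds share an atom and leaves out all else in a structure; in size the members go up to 10 non-hydrogen atoms.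

You are looking at one open-chain molecule, with no ring and no formal charge, and O7 stands between C3 and N6 in the chain. Which bonds change? C3-O7 breaks and C3-N6 forms, and C3 is the atom that the two bonds share. What is new in the product? N6 now bears four substituents, namely C3, O7, its hydrogen and the carbon with the two amino groups, and it carries a formal positive charge. O7 now has a single bond, the one to N6, and carries a formal negative charge.

On geometries from B3LYP-D3(BJ)/def2-SVP throughout: electronic energies in the gas phase, with barriers from the minimum at the reactant end of the path. This step's barrier is 76.6 kcal/mol at B3LYP/def2-SVP and 75.6 kcal/mol at B3LYP-D3(BJ)/def2-SVP: it moves by -1.0 kcal/mol. That move has a median of -0.8 kcal/mol in its class (120 steps computed alike) and runs from -1.8 kcal/mol to -0.2 kcal/mol in eight of ten: this step lies inside that span. A median move of -0.8 kcal/mol is less than the scatter around it: the allowance counts for more than the median; what carries over to a next step computed alike is the barrier at B3LYP/def2-SVP plus the class's median, with an allowance of 1.0 kcal/mol, as an estimate of the barrier at B3LYP-D3(BJ)/def2-SVP: the sum lay that near in eight of ten or more of the steps counted. With nothing added this step's barriers at B3LYP/def2-SVP and at B3LYP-D3(BJ)/def2-SVP lie 1.0 kcal/mol apart; the sum with the median, 75.8 kcal/mol, is 0.2 kcal/mol off, within the allowance. The 120 steps counted include this step.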